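Four atoms make up the ring in which the bonds change at the saddle point of this reaction: `C/[CH:1]=[C:5](/C)N.[H]/N=[C:9](\C)[NH2:6]>>[H]/N=[C:9](\C)[CH:1](C)[C:5](C)(N)[NH2:6]`. C1 and C5 come from the one molecule, C9 and N6 from the other.

Which bonds change inside that ring? Reading the two sides of the drawing, C9-C1 forms and N6-C5 forms, C9-N6 breaks, and C5-C1 drops to a single bond. In the product, C9 still carries its methyl group and its imine nitrogen, and C5 carries two amino groups, one of them N6.

On which structures do the energies rest? The saddle point and the minima on both sides were optimised at B3LYP-D3(BJ)/def2-SVP. Every other level here is a single point on those geometries.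

How high is the barrier at the geometry's own level? What follows is electronic energy at B3LYP-D3(BJ)/def2-SVP in the gas phase wherever nothing else is named, with each barrier counted from the separated molecules. For the ring of C1, C5, N6 and C9, the calculation gives a 51.0 kcal/mol barrier in electronic energy above the separated molecules at B3LYP-D3(BJ)/def2-SVP in the gas phase.

What does the next level give on the same geometries? The name B3LYP/def2-SVP keeps the basis set and drops the suffix of the dispersion term. On those geometries the calculation comes to a 59.8 kcal/mol barrier in electronic energy above the separated molecules at B3LYP/def2-SVP//B3LYP-D3(BJ)/def2-SVP in the gas phase. Going from B3LYP-D3(BJ)/def2-SVP to B3LYP/def2-SVP//B3LYP-D3(BJ)/def2-SVP, in electronic energy in the gas phase, raises the barrier, counted from the separated molecules, by 8.7 kcal/mol.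

What remains is a level with another functional and another basis set, M06-2X/def2-TZVP. What does it give for this saddle point? On the same geometries the calculation arrives at a 55.1 kcal/mol barrier in electronic energy above the separated molecules at M06-2X/def2-TZVP//B3LYP-D3(BJ)/def2-SVP in the gas phase. Going from B3LYP-D3(BJ)/def2-SVP to M06-2X/def2-TZVP//B3LYP-D3(BJ)/def2-SVP, in electronic energy in the gas phase, raises the barrier, counted from the separated molecules, by 4.0 kcal/mol.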